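Start with what you can read straight off the drawings. The first molecule is `[CH:8]#[N+:3][NH-:1]`, a chain of three atoms. C8 stands at one end and carries one hydrogen, N3 sits in the middle with the positive charge, and N1 stands at the other end with one hydrogen and the negative charge. The second molecule is `COC(OC)/[CH:6]=[CH:2]/C`. What sits on its double bond? C2 bears a methyl group and one hydrogen, and C6 bears the dimethyl acetal group and one hydrogen.

Where can the chain attach? Each end of the chain can reach either alkene carbon, and that gives you a fork with two paths. On path 2, C8-C6 and N1-C2 form: `[CH:8]#[N+:3][NH-:1].COC(OC)/[CH:6]=[CH:2]/C>>COC(OC)[C@@H:6]1[CH:8]=[N:3][NH:1][C@H:2]1C`. On path 1, C8-C2 and N1-C6 form: `[CH:8]#[N+:3][NH-:1].COC(OC)/[CH:6]=[CH:2]/C>>COC(OC)[C@H:6]1[NH:1][N:3]=[CH:8][C@@H:2]1C`. Either way two new bonds form, C6-C2 drops to a single bond, C8-N3 drops from a triple to a double bond, and a ring of five atoms closes. In the ring of path 2 the acetal carbon C6 is bonded to C8, and the methyl carbon C2 is bonded to N1. In the ring of path 1 the acetal carbon is bonded to N1, and the methyl carbon is bonded to C8.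

Which way round should the chain lie? The forecaster reasoned that C8 would carry the larger lobe in the occupied frontier orbital of the chain. The forecaster argued that the two oxygens of the acetal group would withdraw electrons and leave the larger lobe of the empty alkene orbital on C2. It expected that pairing these two lobes would favour C8-C2 and N1-C6. The forecaster thought that the carbon-carbon bond would sit better at the methyl-bearing carbon than at the carbon with the branched acetal. It judged that the nitrogen end would sit more comfortably beside the acetal. The forecaster expected that path 1 would have the lower barrier. It reasoned that the hydrogens on the chain ends and the mild contrast between methyl and acetal would mute that preference.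

Unless something else is named, an energy here is an electronic energy at ωB97M-V/def2-TZVP on geometries from B3LYP-D3(BJ)/def2-SVP in the gas phase and a barrier is counted from the separated molecules. The blind forecast that path 1 would have the lower barrier does not hold: the barrier in electronic energy above the separated molecules at ωB97M-V/def2-TZVP//B3LYP-D3(BJ)/def2-SVP in the gas phase on path 1, 7.7 kcal/mol, is higher than that on path 2, 6.6 kcal/mol. As for the size of the gap, the blind forecast of 2.0 kcal/mol for the gap by which path 1 would lie below the other, both barriers taken in electronic energy above the separated molecules at ωB97M-V/def2-TZVP//B3LYP-D3(BJ)/def2-SVP in the gas phase, came out 3.1 kcal/mol too large.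

What does the gap come to? The barrier in electronic energy above the separated molecules at ωB97M-V/def2-TZVP//B3LYP-D3(BJ)/def2-SVP in the gas phase of path 1 lies 1.1 kcal/mol above that of path 2, and path 2 is favoured over path 1, of the paths computed.

Now follow each path to its transition state. Both have the reacting atoms in a ring of five atoms. Take path 2 first, where the saddle point shows 2.28 Å for C8-C6 and 2.45 Å for N1-C2 at the transition state of path 2. How far have these bonds come? For that you need a measure, and by bond order is meant the Wiberg bond order in the IAO basis, at B3LYP-D3(BJ)/def2-SVP. C8-C6 stands at 26% of its change in bond order at the transition state of path 2, and N1-C2 stands at 22% of its change in bond order.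

Turn now to path 1, where the optimised structure has 2.31 Å for C8-C2 and 2.43 Å for N1-C6 at the transition state of path 1. C8-C2 stands at 26% of its change in bond order, and N1-C6 stands at 21% of its change in bond order. At the transition state of path 1, C8-C2 and N1-C6 are about equally far along.

Where along the reaction do the two saddle points stand? The transition state is early in both paths.

And what of the two products, each with its ring closed? The reaction energy in electronic energy between the separate, relaxed molecules of the two sides at ωB97M-V/def2-TZVP//B3LYP-D3(BJ)/def2-SVP in the gas phase on path 2, -70.4 kcal/mol, and that on path 1, -70.0 kcal/mol, are about the same.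

What do the barriers look like on the level of the geometries? The barrier in electronic energy above the separated molecules at B3LYP-D3(BJ)/def2-SVP in the gas phase on path 2, 2.8 kcal/mol, is lower than that on path 1, 4.1 kcal/mol.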